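`C/[N+:5]([CH2-:4])=[CH:3]/C#N.C[C:8](C=O)=[CH2:7]`

Next to the reacting atoms the drawing shows a cyano group on C3 and a methyl group on N5 in one reactant, and a formyl group and a methyl group on C8 in the other: `C/[N+:5]([CH2-:4])=[CH:3]/C#N.C[C:8](C=O)=[CH2:7]>>C[N:5]1[CH2:4][C@:8](C)(C=O)[CH2:7][C@@H:3]1C#N`. As drawn, from left to right, this step is a 1,3-dipolar cycloaddition of an azomethine ylide to an alkene.

The ylide is an open chain of three atoms, C3, N5 and C4. C3 carries one hydrogen and the cyano group and is double-bonded to N5; N5 carries the formal positive charge and the methyl group; C4 is a methylene end with the formal negative charge. The alkene partner is an aldehyde whose methylene carbon C7 is double-bonded to C8. On the product side stands one neutral molecule, built on a saturated five-membered ring of N5, C4, C8, C7 and C3. Two bonds are new: C3-C7 forms between the cyano-bearing carbon and the methylene end of the alkene, and C4-C8 forms between the methylene end of the ylide and the carbon bearing the formyl group. C7-C8 drops to a single bond. No bond is drawn as broken outright; N5 has single bonds to three carbons, and the formal charges are gone. C8 now has four carbon neighbours, and C3 and C8 are both stereocentres, each drawn with a defined configuration.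

Both levels are run on one set of geometries, from B3LYP-D3(BJ)/def2-SVP; electronic energies in the gas phase are used throughout; reaction energies are differences between the separate, relaxed molecules of the two sides. This step's reaction energy is -43.4 kcal/mol at B3LYP/def2-SVP and -51.9 kcal/mol at B3LYP-D3(BJ)/def2-SVP; the shift is -8.5 kcal/mol. In this class, with 449 steps counted, the median shift is -8.0 kcal/mol, with eight of ten between -9.3 kcal/mol and -6.5 kcal/mol; this step is among those counted and lies inside that span. On a further step of the class, the class's rule gives that step's reaction energy at B3LYP-D3(BJ)/def2-SVP as the one at B3LYP/def2-SVP less 8.0 kcal/mol, with a margin of 1.5 kcal/mol, that span's farthest reach from its median; it is the shift's spread that the margin measures: how near either level comes to the true value is another matter. On this step: -43.4 kcal/mol less 8.0 kcal/mol gives -51.4 kcal/mol; the calculation at B3LYP-D3(BJ)/def2-SVP has -51.9 kcal/mol, 0.5 kcal/mol away, inside the margin. On the same geometries the more reliable ωB97M-V/def2-TZVP gives this step a reaction energy of -59.9 kcal/mol.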